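How high is the barrier when an aromatic ring swings past its partner? Put the energies aside for a moment and turn to the drawings. OrbMol v2 (a neural network potential) produced both geometries and energies. Take `c1cc[cH:1][c:2](-[c:7]2[n:5]c(N)nc3[c:4]2cccc3)[c:6]1[N+:3]([O-])=O`, case A. The bond to watch is C2-C7. C7 sits in a ring fused to a benzene ring, and that ring carries an amino group on the carbon between its ring nitrogens, while C2 belongs to a nitrophenyl ring. What flanks the bond? Next to the axis of case A, C4 belongs to a fused ring, N5 is bare, C6 bears a nitro group and C1 bears a hydrogen. And what meets what as the rings pass? In the flat form of case A C6 lines up with N5, and C1 with C4.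

Now look at `[n:15]1c(-c2c(cc(O)cc2)O)c2ccc(O)[cH:8][c:10]2[n:14]1-[c:12]1[c:13](ccc(F)[cH:9]1)F`, case B. The bond to watch is N14-C12. The ring holding N14 is fused to a benzene ring with a hydroxy group, and it carries a dihydroxyphenyl ring on the carbon beside N15, while C12 belongs to a difluorophenyl ring. Of the four atoms beside the axis of case B, C10 belongs to a fused ring, N15 is bare, C13 bears a fluorine and C9 bears a hydrogen. At the transition state C10 of case B faces C9 and N15 faces C13.

Finally, study `Oc1c(O)cc(cc1)-c1[o:19][c:23]2c(c(=O)c1)c(c[c:21](O)[c:17]2-[c:16]1[c:20](c(O)cc([cH:22]1)-c1oc2cc(cc(c2c(=O)c1)O)O)[OH:18])O`, case C. Here C16-C17 joins two benzene rings. The ring of C16 carries a further hydroxy group and a chromone unit. The ring of C17 is part of a second chromone unit, whose ring oxygen O19 is bonded to C23, and that unit carries a dihydroxyphenyl ring. Next to the axis of case C, C22 bears a hydrogen, C20 bears a hydroxy group, C23 belongs to a fused ring and C21 bears a hydroxy group. In the flat form of case C C20 lines up with C23, and C22 with C21.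

The step, each time, is a biaryl-type turn through the plane. How, then, do the barriers rank? Follow each path first, point by point. What happens to the angle at each bond? The angle between the two ring planes of case A is about 65° in the first minimum, 4° in the transition structure and about 65° in the second minimum. C6-N3 of case A turns as well on the way. Where C6 of case A passes N5, N3···N5 closes to 2.49 Å in the transition structure. In the first minimum the angle between the two ring planes of case B is about 50°, at the transition state 1°, in the second minimum about 55°. On the edge where C10 of case B faces C9, the closest contact at the saddle point is H8···H9 at 1.75 Å. The twist about C16-C17 of case C goes from about 65° in the first minimum to 4° in the transition structure and to about 70° in the second minimum. Now keep your eye on the hydroxy hydrogen on C20 and the ring oxygen. In the first minimum the distance H18···O19 of case C is 2.8 Å, at the saddle point 1.6 Å, in the second minimum 2.8 Å.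

The potential aims to copy ωB97M-V in def2-TZVPD. With the paths in mind, you can turn to the energies. Energies are gas-phase electronic energy, counted from the starting minimum. You pay a climb of 12.0 kcal/mol to the saddle point for case A, and you meet a saddle point 6.2 kcal/mol above the start for case B. The last path takes you to a saddle point 22.7 kcal/mol above the start for case C. Each barrier comes from one starting conformer only. The end of case A lies at 0.0 kcal/mol against the start, which counts as level. The end minus the start of case B is 0.4 kcal/mol, too little to call one the lower. The end minus the start of case C comes to 0.1 kcal/mol, and the two count as level. A single way over the top was located per molecule, and more may exist. Now you can answer the question. Ranked by rising barrier: case B, case A, case C. Look back at the drawings. These molecules differ in more than the groups beside the axis.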